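The ketene `C[C:2](C)=[C:7]=O` carries two methyl groups on C2, and C2 is doubly bonded to C7, which in turn is doubly bonded to the oxygen atom. The alkyne `[CH:9]#[C:1]COC(C)C` ends in C9, which bears a hydrogen atom, while C1 at the other end of the triple bond holds a methylene group that leads through an ether oxygen to an isopropyl group. The drawn reaction joins them: `C[C:2](C)=[C:7]=O.CC(C)OC[C:1]#[CH:9]>>CC(C)OC[C:1]1=[CH:9][C:7](=O)[C:2]1(C)C`. As drawn, from left to right, this step is a [2+2] cycloaddition of a ketene with an alkyne to a cyclobutenone. Two bonds form, C2-C1 and C7-C9. The C2-C7 bond drops to a single bond, and C9-C1 goes from a triple to a double bond as drawn. The drawn product holds a four-membered ring with a ketone carbonyl group, a ring double bond and a carbon with two methyl groups. The ether oxygen and the isopropyl group stay unchanged in it.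

How high does the saddle point between these structures stand? From which starting point is that height counted, and how far does the answer move with the method and with the surrounding medium? The level is ωB97M-V/def2-TZVP//B3LYP-D3(BJ)/def2-SVP in the gas phase and the energies are given in electronic energy, unless something else is named; a barrier is counted from the separated molecules. For this step the calculation finds a barrier of 25.3 kcal/mol in electronic energy above the separated molecules at ωB97M-V/def2-TZVP//B3LYP-D3(BJ)/def2-SVP in the gas phase.

The two partners also form a complex, and that minimum at the reactant end of the path offers a second zero. From the complex, the same saddle point has a barrier of 30.4 kcal/mol in electronic energy above the complex of the two partners at ωB97M-V/def2-TZVP//B3LYP-D3(BJ)/def2-SVP in the gas phase. The functional and basis of the optimisation offer the same comparison, starting from a barrier of 18.1 kcal/mol in electronic energy above the separated molecules at B3LYP-D3(BJ)/def2-SVP in the gas phase. Counted from the complex of the two partners the barrier in electronic energy at B3LYP-D3(BJ)/def2-SVP in the gas phase is 6.9 kcal/mol higher than counted from the separated molecules. Keep basis-set superposition in mind: with a double-zeta basis, partners that sit close use each other's basis functions, so the complex and the saddle point both come out a few kcal/mol too low relative to the separated molecules.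

How does the count respond when the geometries stay fixed and the method alone is exchanged? On the geometries optimised at B3LYP-D3(BJ)/def2-SVP, the saddle point's and those of the minima on both sides, the barrier in electronic energy above the separated molecules in the gas phase comes to 18.1 kcal/mol at B3LYP-D3(BJ)/def2-SVP, 16.3 kcal/mol at B3LYP-D3(BJ)/6-31G(d), 25.9 kcal/mol at M06-2X/def2-TZVP, 15.7 kcal/mol at PBE0-D3(BJ)/def2-SVP and 25.3 kcal/mol at ωB97M-V/def2-TZVP. Set against the level of the geometries, in electronic energy in the gas phase, the change from B3LYP-D3(BJ)/def2-SVP to B3LYP-D3(BJ)/6-31G(d)//B3LYP-D3(BJ)/def2-SVP lowers the barrier, counted from the separated molecules, by 1.8 kcal/mol. Likewise, in electronic energy in the gas phase, the change from B3LYP-D3(BJ)/def2-SVP to PBE0-D3(BJ)/def2-SVP//B3LYP-D3(BJ)/def2-SVP lowers the barrier, counted from the separated molecules, by 2.4 kcal/mol. The third comparison runs the other way: in electronic energy in the gas phase, the change from B3LYP-D3(BJ)/def2-SVP to M06-2X/def2-TZVP//B3LYP-D3(BJ)/def2-SVP raises the barrier, counted from the separated molecules, by 7.8 kcal/mol.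

What remains is the surrounding medium, treated by two continuum models for each of two solvents. Going from the gas phase to a conductor-like polarizable continuum model of toluene at B3LYP-D3(BJ)/def2-SVP, in electronic energy, moves the barrier, counted from the separated molecules, by 0.8 kcal/mol, which counts as about the same, while going from the gas phase to the SMD (solvation model based on density) continuum model of toluene at B3LYP-D3(BJ)/def2-SVP, in electronic energy, lowers the barrier, counted from the separated molecules, by 1.1 kcal/mol. Going from the gas phase to a conductor-like polarizable continuum model of acetonitrile at B3LYP-D3(BJ)/def2-SVP, in electronic energy, lowers the barrier, counted from the separated molecules, by 1.7 kcal/mol, while going from the gas phase to the SMD (solvation model based on density) continuum model of acetonitrile at B3LYP-D3(BJ)/def2-SVP, in electronic energy, lowers the barrier, counted from the separated molecules, by 2.1 kcal/mol.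

Where does the step lead once the ring has closed? The step shows a reaction energy in electronic energy between the minima at the two ends of the path at ωB97M-V/def2-TZVP//B3LYP-D3(BJ)/def2-SVP in the gas phase that comes to -40.8 kcal/mol. The path also has a reaction energy in electronic energy between the minima at the two ends of the path at B3LYP-D3(BJ)/def2-SVP in the gas phase that comes to -41.3 kcal/mol.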